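How far along its path does the saddle point of this step lie, and where does that stand among steps of its kind?

Start with the groups on the reacting atoms, and read them off the drawing: `COC(=O)[C:1](/[CH:4]=[N:9]/c1cccc(Cl)c1)=[N+:6]=[N-:8]>>COC(=O)[c:1]1[cH:4][n:9](-c2cccc(Cl)c2)[n:8][n:6]1`. As drawn, from left to right, this step is a ring closure of an alpha-diazoimine to a 1,2,3-triazole.

Take the reactant atom by atom. C1 carries three things: the methyl ester group, through its carbonyl carbon; the diazo group, through N6; and C4. Within the diazo group, N6 bears the formal positive charge and N8, at the free end, the formal negative charge. N8 carries no group at all. C4 carries one hydrogen and is joined by a double bond to N9. N9 in turn carries the aryl group, a phenyl ring with a chlorine at the meta position. The two ends that have to meet are therefore a bare nitrogen of the diazo group and the aryl-bearing nitrogen of the imine.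

Now the product. It holds a five-membered ring of two carbons and three nitrogens. Walking round that ring, you meet C1, C4, N9, N8, N6 and then C1 again. Every group stays where it stood: the ester group on C1, the hydrogen on C4, the aryl group on N9. N8 and N6 carry no group and lie side by side in the ring.

Lay the two drawings next to each other and one new connection appears. N9-N8 forms, and this new bond closes the ring. No bond of the reactant breaks, and each atom keeps the neighbours it had. What changes beyond that is the way the bonds between those neighbours are written. Draw the ring with a fixed set of double bonds, and one of them lies between C1 and C4. So C4-C1 gains double-bond character, and N9-C4 and C1-N6 each drop to a single bond. N6-N8 links the same two nitrogens on both sides of the arrow.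

Counted from the minimum at the reactant end of the path, the energies are electronic, at B3LYP-D3(BJ)/def2-SVP in the gas phase; how far a bond has come is measured by the share made of its change in Wiberg bond order from end to end of the path. 7.4 kcal/mol is the barrier, -13.1 kcal/mol the reaction energy. At the saddle point N9-N8 measures 2.23 Å (bond order 0.32). The 54 steps of its class, computed alike, have a median of 20% for how far the forming bond has come at the saddle point, and eight of ten lie between 16% and 23%; here it is 24%: this step lies at the upper edge of that span, within a point of its end. Of these steps the half with a reaction energy of -22.4 kcal/mol or under has its saddle points at a median of 19%, the other half at 21%: in this class the bonds have come less far at the saddle points of the more downhill steps; this step is of the less downhill half. Its class beside two others computed alike, in the order of their median reaction energies; each gives that median and the median of how far the bonds have come at the saddle points: a diimide reduction of an alkene, 222 steps: -71.4 kcal/mol, 21%; this step's class, 54 steps: -22.4 kcal/mol, 20%; a loss of carbon dioxide from a 1,3,4-oxathiazol-2-one to a nitrile sulfide, 44 steps: +8.6 kcal/mol, 62%. Within 4 points of the median of this step's class: there lie eight of ten or more of its steps, and so much a next step of the class has to allow for; less far the more downhill that next step is.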